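Let us start by writing the step on the board: `c1ccc([C:1]#[N+:5][S-:2])cc1.COC(=O)O[CH:8]=[CH2:7]>>COC(=O)O[C@@H:8]1[C:1](c2ccccc2)=[N:5][S:2][CH2:7]1`. On the left, C1 carries a phenyl ring and is triply bonded to N5, which bears a formal positive charge, and S2 sits at the end of that chain with a formal negative charge. In the partner, C8 carries the oxygen of a methyl carbonate group and is doubly bonded to C7, a bare methylene end. Two bonds form, C1-C8 and S2-C7, while C1-N5 drops to a double bond and C8-C7 drops to a single bond. The product as drawn holds a five-membered ring.

As drawn, from left to right, this step is a 1,3-dipolar cycloaddition of a nitrile sulfide to an alkene.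

What might we anticipate from the drawing alone? The forecaster reasoned that a nitrile sulfide was a high-energy dipole and should add to an alkene readily. It thought the phenyl group on C1 would temper the dipole slightly. The forecaster judged that pairing C1 with C8 would be slightly disfavoured, and it expected a slightly raised saddle point. For the overall balance, the forecaster reasoned that two new single bonds would replace two pi bonds and that the dipole would shed its charge separation. It thought the weak carbon-sulfur and nitrogen-sulfur bonds would limit the gain, but the step should still run strongly downhill.

Now to the calculation, and to our terms: unless the sentence names something else, read every energy as electronic energy at ωB97M-V/def2-TZVP on geometries from B3LYP-D3(BJ)/def2-SVP in the gas phase and every barrier as measured from the separated molecules. We begin with a barrier that comes to 10.3 kcal/mol above the separated molecules, in electronic energy at ωB97M-V/def2-TZVP//B3LYP-D3(BJ)/def2-SVP in the gas phase. On the height of this saddle point, the blind forecast of 13.0 kcal/mol for the barrier in electronic energy above the separated molecules at ωB97M-V/def2-TZVP//B3LYP-D3(BJ)/def2-SVP in the gas phase lies 2.7 kcal/mol over the calculated value.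

Let us go through the kinds of energy in turn. The first entry is a barrier that comes to 11.0 kcal/mol above the separated molecules, in electronic energy with zero-point energy at ωB97M-V/def2-TZVP//B3LYP-D3(BJ)/def2-SVP in the gas phase. Beside it we write a barrier that comes to 10.5 kcal/mol above the separated molecules, in enthalpy at ωB97M-V/def2-TZVP//B3LYP-D3(BJ)/def2-SVP in the gas phase.

The free energy of activation is the difference in Gibbs energy between the saddle point and the molecules it starts from, the quantity that stands in the exponent of a rate expression. The board now carries a barrier that comes to 24.0 kcal/mol above the separated molecules, in free energy (harmonic, 1 atm) at ωB97M-V/def2-TZVP//B3LYP-D3(BJ)/def2-SVP in the gas phase. The treatment of the low modes gives a barrier that comes to 25.0 kcal/mol above the separated molecules, in free energy (low modes after Grimme, 1 atm) at ωB97M-V/def2-TZVP//B3LYP-D3(BJ)/def2-SVP in the gas phase. With the other standard state we have a barrier that comes to 22.1 kcal/mol above the separated molecules, in free energy (harmonic, 1 M) at ωB97M-V/def2-TZVP//B3LYP-D3(BJ)/def2-SVP in the gas phase. Its partner on that standard state is a barrier that comes to 23.1 kcal/mol above the separated molecules, in free energy (low modes after Grimme, 1 M) at ωB97M-V/def2-TZVP//B3LYP-D3(BJ)/def2-SVP in the gas phase.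

From where do we count? Until now our zero has been the separated molecules. The reactant end of the path offers a second zero, the complex of the two partners. From that minimum the climb is a barrier that comes to 17.7 kcal/mol above the complex of the two partners, in electronic energy at ωB97M-V/def2-TZVP//B3LYP-D3(BJ)/def2-SVP in the gas phase. The same zero carries a barrier that comes to 20.2 kcal/mol above the complex of the two partners, in free energy (harmonic, 1 M) at ωB97M-V/def2-TZVP//B3LYP-D3(BJ)/def2-SVP in the gas phase.

Where does the step lead? The path ends with a reaction energy of -43.2 kcal/mol between the minima at the two ends of the path, in electronic energy at ωB97M-V/def2-TZVP//B3LYP-D3(BJ)/def2-SVP in the gas phase. The geometry method has a reaction energy of -33.2 kcal/mol between the minima at the two ends of the path, in electronic energy at B3LYP-D3(BJ)/def2-SVP in the gas phase. The step also has a reaction energy of -50.7 kcal/mol between the separate, relaxed molecules of the two sides, in electronic energy at ωB97M-V/def2-TZVP//B3LYP-D3(BJ)/def2-SVP in the gas phase. As for the overall balance, the blind forecast of -48.0 kcal/mol for the reaction energy in electronic energy between the separate, relaxed molecules of the two sides at ωB97M-V/def2-TZVP//B3LYP-D3(BJ)/def2-SVP in the gas phase lies 2.7 kcal/mol over the calculated value.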